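How high is the barrier in each of these, you ask? Turn to the drawings before any energy appears. The step, each time, is a turn about the bond from carbon to nitrogen in an N-aryl amide. Each drawing here carries that axis, with a carbonyl carbon at one end and a nitrogen at the other. The neural network potential OrbMol v2 produced the energies and structures. In every case, begin by finding the carbonyl oxygen and then ask which neighbour of the nitrogen stands on its side.

Take compound P, `c1c(cccc1)-c1c(c([c:4]([NH:7][C:2](=[O:6])[C:1](OCC)=[O:5])s1)C(=O)OCC)C`. Here C2 carries O6 and joins C1, the carbonyl carbon of an ethyl ester whose carbonyl oxygen is O5. On the other end, N7 holds H7 and joins C4 of a thiophene ring, which also bears an ethyl ester, a methyl group and a phenyl group. C4 and H7 of compound P trade places: C4 is on the side of O6 in the starting form, H7 in the final form. C1-C2 of compound P turns as well on the way, and N7-C4 of compound P turns as well on the way. At the top of the barrier C2-N7 of compound P comes to 1.43 Å; it is 1.35 Å in the starting form and 1.37 Å in the final form. In the starting form the distance H7···O5 of compound P is 2.2 Å, at the top of the barrier 2.7 Å, in the final form 3.9 Å.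

Now look at compound Q, `[N:10]([C:8](=[O:9])C1CC1)([CH2:11]c1n(c(C)nc1)Cc1ccc(cc1)C#N)[c:12]1cc(C)c(S(=O)(=O)c2ccccc2)cc1`. Its C8 carries O9 and a cyclopropyl ring, while N10 holds C11, a methylene leading to an imidazole ring, and C12 of a benzene ring with a methyl group and a phenylsulfonyl group. The side of O9 of compound Q is held by C12 in the starting form and by C11 in the final form. The group joined through C12-N10 of compound Q turns as well. C8-N10 of compound Q reads 1.45 Å at the top of the barrier, against 1.38 Å in the starting form and 1.40 Å in the final form.

Last comes compound R, `n1cc2c(s1)cc[c:17](c2)[N:15]([C:14](=[O:18])C)[CH2:16][c:13]1n(C)c(cn1)Cl`. Here C14 carries O18 and a methyl group, and N15 holds C16, a methylene leading to C13 of an imidazole ring with a chlorine and a methyl group. The nitrogen also holds C17 of a benzene ring fused to an isothiazole ring. In the starting form C16 of compound R stands on the side of O18, and in the final form C17 does. N15-C16 of compound R turns as well on the way, and the group joined through C16-C13 of compound R turns as well. C14-N15 of compound R goes from 1.37 Å in the starting form to 1.46 Å at the top of the barrier and to 1.38 Å in the final form.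

How do the barriers rank? Barriers count from the starting form, in gas-phase electronic energy. Read off the energies and you get a barrier of 9.9 kcal/mol for compound Q and a saddle point 15.4 kcal/mol above the start for compound R. Each barrier comes from one starting conformer only. The remaining figure is a barrier of 21.0 kcal/mol for compound P. From the lowest barrier to the highest the order is compound Q, compound R, compound P. The second minimum of compound P sits 8.9 kcal/mol above the first. These are different molecules, so a gap in barrier need not come from the axis alone. Counted from the start, the final form of compound Q is 2.9 kcal/mol higher. A single saddle point was located per molecule, and more may exist. Counted from the start, the final form of compound R is 2.7 kcal/mol higher. OrbMol v2 mimics ωB97M-V in def2-TZVPD.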